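In the reactant of `C[C:4]#[N+:2][N-:3][C:7](c1ccc(F)cc1)=[C:10](C)[CH3:8]>>C/[CH:4]=[N:2]/[N:3]=[C:7](/c1ccc(F)cc1)[C:10](C)=[CH2:8]`, the nitrile carbon C4 bears a methyl group and no hydrogen, while the vinyl carbon C10 bears two methyl groups, one of them C8, which carries H8 among its three hydrogens. C7, the vinyl carbon joined to N3, carries a para-fluorophenyl group. As drawn, from left to right, this step is a [1,6] shift of hydrogen from a methyl group, cis to the dipole on the far carbon of the vinyl group, to the nitrile carbon of an N-vinyl nitrile imine, giving an azine. This shift is one of two rival steps of this nitrile imine, and this calculation does not show it to beat the other, ring closure to a 4H-pyrazole. In the reactant, C4 is triply bonded to N2, N2 bears the formal positive charge, N3 bears the formal negative charge, and a carbon-carbon double bond joins C7 to C10. The chain that H8 spans runs from C8 through C10, C7, N3 and N2 to C4, six atoms in all. H8-C8 breaks and H8-C4 forms in the same step. C8-C10 rises to a double bond. C7-N3 also rises to a double bond, and C10-C7 drops to a single bond. N2-C4 goes from a triple bond to a double bond. The product `[CH2:8]=[C:10](C)/[C:7](=[N:3]\[N:2]=[CH:4]\C)c1ccc(F)cc1` is an azine with no formal charges: each nitrogen is doubly bonded to a carbon, N2 to C4 and N3 to C7. C4 now bears the former H8 beside its methyl group, and C8 is a methylene end on C10, with two hydrogens. Gas phase, electronic energies, barriers from the reactant at its lowest located minimum; the geometries come from B3LYP-D3(BJ)/def2-SVP. 22.5 kcal/mol at B3LYP-D3(BJ)/def2-SVP, 24.8 kcal/mol at ωB97M-V/def2-TZVP: this step's barrier moves by +2.3 kcal/mol between the two. In its class the 99 steps computed alike have a median move of +1.3 kcal/mol; between -0.2 kcal/mol and +2.3 kcal/mol fall eight of ten moves: this step lies at the upper edge of that span. The class moves by +1.3 kcal/mol in the median, by less than its allowance; on a single step the median may help or not; the barrier at ωB97M-V/def2-TZVP of a next step computed alike is estimated by its barrier at B3LYP-D3(BJ)/def2-SVP with the class's median added, give or take 1.5 kcal/mol: it held in eight of ten or more of these steps. By themselves this step's two barriers differ by 2.3 kcal/mol; the sum comes to 23.8 kcal/mol with the median, 1.0 kcal/mol away: within the allowance. None of the 99 steps counted is this step.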